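What could the forecaster see, and what was hidden from it? It saw two drawn molecules, the product, and the list of bonds that change; it saw no length, no energy and no bond order. The reaction is `[H]/[N:3]=[N:1]/C.N=[C:5](N)[NH2:6]>>[H]/N=[C:5](/N)[NH:3][N:1](C)[NH2:6]`, and partner A is `N=[C:5](N)[NH2:6]`, which bears C5 and N6, and partner B is `[H]/[N:3]=[N:1]/C`, which bears N1 and N3. As drawn, N3-C5 forms, N1-N6 forms and C5-N6 breaks, so the amino nitrogen N6 leaves the carbon C5 and ends up on N1, the nitrogen that carries the methyl group. The four reacting atoms N1, N3, C5 and N6 make up a ring of four atoms at the transition state.

From that alone the forecaster reasoned that a four-centre exchange should have poor orbital overlap. It reasoned that an amino group should be a poor leaving group from carbon, so the barrier was expected to lie above that of ordinary additions. The forecaster thought that the remaining nitrogens on C5 would spread developing positive character and would keep the barrier from going higher still. It reasoned that the bonds made would be weaker than the bonds given up, so the transition state should sit toward the product side. On the lengths, the forecaster pictured C5-N6 as stretched well beyond a normal bond, and it expected N1-N6 to be the shorter of the two.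

What has to be known to test this? To begin with, the geometry of the ring at the saddle point. The optimised structure has N1-N6 measuring 1.61 Å at the transition state, against N1-N6 measuring 1.41 Å at the product end of the path. On this distance, the blind forecast of 1.82 Å for N1-N6 at the transition state came out 0.21 Å too long. The next bond to ask about is the one that has to go. It starts with C5-N6 measuring 1.39 Å at the reactant end of the path, and the saddle point shows C5-N6 measuring 1.58 Å at the transition state. The forecast of 1.98 Å for C5-N6 came out 0.40 Å too long. The third changing bond of the ring appears with N3-C5 measuring 2.01 Å.

Is this stationary point really the passage between the two sides, and what moves in it? The frequency analysis yields a single imaginary frequency of 633i cm-1. Within that motion, of the stretching of the three forming and breaking bonds in the imaginary mode, N1-N6 makes up 62%.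

Lengths alone do not say how far each bond has come. A common scale is needed: by bond order is meant the Wiberg bond order in the IAO basis, by charge the IAO charge, at B3LYP-D3(BJ)/def2-SVP. On that scale, N1-N6 stands at 75% of its change in bond order at the transition state, while C5-N6 stands at 32% of its change in bond order. For the remaining bond, N3-C5 stands at 35% of its change in bond order. The diazene bond itself is found with an N1-N3 bond order of 1.14. Does charge pass between the two molecules? In the calculation, partner A has given up 0.30 e of charge at the transition state. Where do these figures leave the three bonds as a group? On average the three forming and breaking bonds stand at 47% of their change in bond order at the transition state. As to the place of the saddle point along the way, the blind forecast that the transition state would be late does not hold: the transition state is central.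

Now the height, and for that a convention must be fixed: what follows is electronic energy at ωB97M-V/def2-TZVP on geometries from B3LYP-D3(BJ)/def2-SVP in the gas phase wherever nothing else is named, with each barrier counted from the separated molecules. What does the climb consist of? At the level of the geometries, the 29.4 kcal/mol of electronic energy to distort partner A, the 21.1 kcal/mol of electronic energy to distort partner B and the electronic interaction energy of 16.6 kcal/mol between them add up to the barrier of 67.1 kcal/mol in electronic energy above the separated molecules at B3LYP-D3(BJ)/def2-SVP in the gas phase. Between the two molecules, the electronic distortion energy of partner A at B3LYP-D3(BJ)/def2-SVP in the gas phase, 29.4 kcal/mol, is larger than that of partner B, 21.1 kcal/mol. How high is the barrier at the level that the forecast aimed at? The calculation arrives at a 71.6 kcal/mol barrier in electronic energy above the separated molecules at ωB97M-V/def2-TZVP//B3LYP-D3(BJ)/def2-SVP in the gas phase. Set against this number, the blind forecast of 48.0 kcal/mol for the barrier in electronic energy above the separated molecules at ωB97M-V/def2-TZVP//B3LYP-D3(BJ)/def2-SVP in the gas phase came out 23.6 kcal/mol too low.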